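`c1coc(-[c:3]2[n:7][n:11][cH:9][n:2][n:10]2)n1.[CH:5]#[CH:4]`

What does exchanging the group on C3 of the tetrazine ring do to the barrier and to the transition state of its addition to ethyne?

The single change is the group on C3: `c1nnc(-c2ncco2)nn1` bears an oxazol-2-yl group there and `c1nnc(C2CC2)nn1` a cyclopropyl group, and the partner in both cases is `C#C`. The reaction of the oxazol-2-yl member as drawn is `c1coc(-[c:3]2[n:7][n:11][cH:9][n:2][n:10]2)n1.[CH:5]#[CH:4]>>c1coc([C@@:3]23[N:7]=[N:11][C@@H:9]([N:2]=[N:10]2)[CH:5]=[CH:4]3)n1`, and the cyclopropyl member differs from it in that group alone. The ring of each tetrazine has six atoms, and C3 and C9 are separated by two nitrogen atoms on either side. Each of these two carbons takes up one end of the alkyne: C3-C4 forms at the carbon that bears the group, and C9-C5 forms at the carbon that bears a hydrogen. The varied group thus sits directly on an atom that gains a bond, and the other new bond lies across the ring from it. Each of N2-N10 and N11-N7 rises to a double bond in the product, while C4-C5 drops from a triple to a double bond and the C-N bonds of the tetrazine ring end as single bonds.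

Three things are open. How high is the barrier in each member? How long are the two forming bonds at each transition state, and which has come further? Where does each reaction end?

For the energies, the level is ωB97M-V/def2-TZVP//B3LYP-D3(BJ)/def2-SVP in the gas phase, the energies are given in electronic energy and a barrier is counted from the separated molecules, unless something else is named. Going by the calculation, from the cyclopropyl member to the oxazol-2-yl member the barrier in electronic energy above the separated molecules at ωB97M-V/def2-TZVP//B3LYP-D3(BJ)/def2-SVP in the gas phase goes down by 2.5 kcal/mol, from 18.1 kcal/mol to 15.6 kcal/mol.

Now each transition state. As for the bonds, by bond order is meant the Wiberg bond order in the IAO basis, at B3LYP-D3(BJ)/def2-SVP. The group stands on C3. The next bond to ask about is C3-C4, and the other one is C9-C5. In the optimised structures, C9-C5 at the transition state of the oxazol-2-yl member, 2.15 Å, is shorter than C3-C4, 2.21 Å. Turning to the cyclopropyl member, C9-C5 at the transition state of the cyclopropyl member, 2.12 Å, is shorter than C3-C4, 2.20 Å. Which of the two bonds has come further? At the transition state of the oxazol-2-yl member, C9-C5 and C3-C4 are about equally far along, and at the transition state of the cyclopropyl member, C9-C5 and C3-C4 are about equally far along. Across the pair, the two members are about the same in the C9-C5 distance, the C3-C4 distance, the mean share of their change in bond order that the two forming bonds have made and the synchronicity, all at the transition state. As for the position on the path, the transition state is early in both members.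

Three bridges of two atoms each now join C3 and C9 in `c1coc([C@]23C=C[C@H](N=N2)N=N3)n1`. The cyclopropyl product has the same skeleton, `C1=C[C@]2(C3CC3)N=N[C@H]1N=N2`. For these two ends of the path, the reaction energy in electronic energy between the separate, relaxed molecules of the two sides at ωB97M-V/def2-TZVP//B3LYP-D3(BJ)/def2-SVP in the gas phase for the oxazol-2-yl member, -43.7 kcal/mol, is lower than that for the cyclopropyl member, -38.4 kcal/mol.

Last come the two barriers from the geometry calculation itself: the barrier in electronic energy above the separated molecules at B3LYP-D3(BJ)/def2-SVP in the gas phase for the oxazol-2-yl member, 12.8 kcal/mol, is lower than that for the cyclopropyl member, 14.8 kcal/mol.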